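In `Br[C:7]#[N+:8][O-:4].FC(F)(F)[CH:9]=[O:5]>>FC(F)(F)[C@H:9]1[O:4][N:8]=[C:7](Br)[O:5]1` the bonds to be made are C7-O5 and O4-C9, and no bond is drawn as breaking. As drawn, from left to right, this step is a 1,3-dipolar cycloaddition of a nitrile oxide to a carbonyl group. The bromine stays on C7, and the trifluoromethyl group stays on C9, which also keeps its hydrogen. O5-C9 drops to a single bond, and the carbon-nitrogen triple bond of the reactant stands as a double bond in the product. The product holds a ring of five atoms: O4, N8, C7, O5 and C9.

The saddle point and the minima on both sides were optimised at B3LYP-D3(BJ)/def2-SVP. At the saddle point the reacting atoms form a ring of five atoms. Every other level named below is a single point on those structures. How high is the barrier at each level, and how far does the number differ from one level to the next? What reaction energy does each level assign to the step?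

Unless something else is named, an energy here is an electronic energy at B3LYP-D3(BJ)/def2-SVP in the gas phase, and a barrier is counted from the separated molecules. The reference for all that comes next is a barrier of 4.6 kcal/mol in electronic energy above the separated molecules at B3LYP-D3(BJ)/def2-SVP in the gas phase. The first single point yields a barrier of 5.0 kcal/mol in electronic energy above the separated molecules at PBE0-D3(BJ)/def2-SVP//B3LYP-D3(BJ)/def2-SVP in the gas phase. The next two levels pair one functional with two basis sets. The first of this pair delivers a barrier of 5.3 kcal/mol in electronic energy above the separated molecules at M06-2X/6-31G(d)//B3LYP-D3(BJ)/def2-SVP in the gas phase. With the second, the calculation arrives at a barrier of 9.2 kcal/mol in electronic energy above the separated molecules at M06-2X/def2-TZVP//B3LYP-D3(BJ)/def2-SVP in the gas phase. Two levels remain in the series. One of them returns a barrier of 8.3 kcal/mol in electronic energy above the separated molecules at ωB97X-D/def2-SVP//B3LYP-D3(BJ)/def2-SVP in the gas phase. The series closes with a barrier of 6.3 kcal/mol in electronic energy above the separated molecules at ωB97M-V/def2-TZVP//B3LYP-D3(BJ)/def2-SVP in the gas phase.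

Now the reaction energies, in the same order of levels. The series opens with a reaction energy of -40.1 kcal/mol in electronic energy between the separate, relaxed molecules of the two sides at B3LYP-D3(BJ)/def2-SVP in the gas phase. Its second entry is a reaction energy of -45.7 kcal/mol in electronic energy between the separate, relaxed molecules of the two sides at PBE0-D3(BJ)/def2-SVP//B3LYP-D3(BJ)/def2-SVP in the gas phase. Third in line stands a reaction energy of -53.7 kcal/mol in electronic energy between the separate, relaxed molecules of the two sides at M06-2X/6-31G(d)//B3LYP-D3(BJ)/def2-SVP in the gas phase. The fourth entry is a reaction energy of -46.3 kcal/mol in electronic energy between the separate, relaxed molecules of the two sides at M06-2X/def2-TZVP//B3LYP-D3(BJ)/def2-SVP in the gas phase. Fifth comes a reaction energy of -44.7 kcal/mol in electronic energy between the separate, relaxed molecules of the two sides at ωB97X-D/def2-SVP//B3LYP-D3(BJ)/def2-SVP in the gas phase. The series ends on a reaction energy of -48.3 kcal/mol in electronic energy between the separate, relaxed molecules of the two sides at ωB97M-V/def2-TZVP//B3LYP-D3(BJ)/def2-SVP in the gas phase.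

How far does each single point stand from the reference for the barrier? The levels come once more in their order. Taken as the first case, set against B3LYP-D3(BJ)/def2-SVP, PBE0-D3(BJ)/def2-SVP//B3LYP-D3(BJ)/def2-SVP moves the barrier, counted from the separated molecules, by 0.4 kcal/mol, which counts as about the same, both in electronic energy in the gas phase. For the first member of the pair, set against B3LYP-D3(BJ)/def2-SVP, M06-2X/6-31G(d)//B3LYP-D3(BJ)/def2-SVP moves the barrier, counted from the separated molecules, by 0.7 kcal/mol, which counts as about the same, both in electronic energy in the gas phase. For its second member, set against B3LYP-D3(BJ)/def2-SVP, M06-2X/def2-TZVP//B3LYP-D3(BJ)/def2-SVP raises the barrier, counted from the separated molecules, by 4.6 kcal/mol, both in electronic energy in the gas phase. Of the two levels that remain, set against B3LYP-D3(BJ)/def2-SVP, ωB97X-D/def2-SVP//B3LYP-D3(BJ)/def2-SVP raises the barrier, counted from the separated molecules, by 3.7 kcal/mol, both in electronic energy in the gas phase. Finally, set against B3LYP-D3(BJ)/def2-SVP, ωB97M-V/def2-TZVP//B3LYP-D3(BJ)/def2-SVP raises the barrier, counted from the separated molecules, by 1.6 kcal/mol, both in electronic energy in the gas phase.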